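A: The step as drawn is `O=[CH:9][O:6][CH2:2][CH:4]=O>>[O:6]=[CH2:2].O=[CH:9][CH:4]=O`. On the left, C9 is a formyl carbon, with its carbonyl oxygen and its hydrogen, and it sits on O6. O6 is joined to the methylene carbon C2. C2 in turn carries C4, an aldehyde carbon. So each end of the chain has a carbonyl group, and the two are linked through O6 and C2.

B: Which bonds does that ask for?

A: One bond forms and two break. C9-C4 forms, C2-C4 breaks and C9-O6 breaks. C2-O6 rises to a double bond. On the right, C2 and O6 stand as one small molecule, and C9 and C4 are joined in the other. At the transition state the reacting atoms form a ring of four atoms.

B: What would one expect from these structures alone?

A: The forecaster reasoned that a four-centre step with no hydrogen transfer would be costly, because orbitals should overlap poorly in so small a ring. The forecaster argued that C9 would have to pass through a geometry with weak bonding to both partners. It reasoned that the neighbouring carbonyl groups would offer limited help. The forecaster concluded that the bonds lost would outweigh those gained.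

B: And the sequence of events?

A: The forecaster expected C9-O6 to change before C2-C4, since O6 should be a reasonable leaving partner. It expected the saddle to sit midway through the bond changes. The trailing rupture of C2-C4 would give the path a second stage.

B: Then let us walk the path. Where do we start?

A: With the conventions. For all that comes, the level is B3LYP-D3(BJ)/def2-SVP in the gas phase and the energies are given in electronic energy, unless something else is named; a barrier is counted from the minimum at the reactant end of the path. Bond orders are Wiberg bond orders in the IAO basis and charges are IAO charges. The atoms to look at are C9 and C4, which must bond, and then the pair C2-C4 and C9-O6, which must break. 24% into the stretch of the path in which the bonds change, the electronic energy at B3LYP-D3(BJ)/def2-SVP in the gas phase stands at 47.2 kcal/mol above the minimum at the reactant end of the path; C9-C4 is 2.22 Å long (bond order 0.07), C2-C4 is 1.72 Å long (0.84), C9-O6 is 1.46 Å long (0.88).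

B: Where is the summit, and how high is it?

A: The transition state lies at 58% of the stretch of the path in which the bonds change. The climb comes out as a barrier of 88.0 kcal/mol in electronic energy above the minimum at the reactant end of the path at B3LYP-D3(BJ)/def2-SVP in the gas phase. Beside it stands a barrier of 89.5 kcal/mol in electronic energy above the minimum at the reactant end of the path at ωB97M-V/def2-TZVP//B3LYP-D3(BJ)/def2-SVP in the gas phase. On the height, the blind forecast of 60.0 kcal/mol for the barrier in electronic energy above the minimum at the reactant end of the path at B3LYP-D3(BJ)/def2-SVP in the gas phase was 28.0 kcal/mol too low.

B: What do the three bonds of the ring look like up there?

A: Read all three at the saddle, the one being made and the two being lost. 58% into the stretch of the path in which the bonds change, the electronic energy at B3LYP-D3(BJ)/def2-SVP in the gas phase stands at 88.0 kcal/mol above the minimum at the reactant end of the path; C9-C4 is 1.92 Å long (bond order 0.42), C2-C4 is 2.00 Å long (0.37), C9-O6 is 1.79 Å long (0.43). The blind forecast that the transition state would be central holds: judged by how far the bond changes have come, the transition state is central.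

B: In what sequence do the bonds change, then?

A: Take each bond at the midpoint of its own change. C9-O6 reaches half of its change at 51% of the stretch of the path in which the bonds change. C2-C4 reaches half of its change at 52% of that stretch. C9-C4 reaches half of its change at 60% of that stretch. At the saddle itself, C9-O6 and C2-C4 are about equally far along at the transition state. Concerning the sequence, the blind forecast that C9-O6 would change before C2-C4 along the path stays open: the calculation does not settle it.

B: And the overall shape of the path?

A: The forecast that the path would run in two stages does not hold: the path has a single stage.

B: What is left to see on the far side of the saddle?

A: The same three bonds, read once more, with C9-C4 as the new bond and C2-C4 and C9-O6 as the two that are lost. 98% into the stretch of the path in which the bonds change, the electronic energy at B3LYP-D3(BJ)/def2-SVP in the gas phase stands at 56.0 kcal/mol above the minimum at the reactant end of the path; C9-C4 is 1.60 Å long (bond order 0.86), C2-C4 is 2.36 Å long (0.05), C9-O6 is 2.22 Å long (0.06). The point at 98% of that stretch is not the path's end: its energy stands 23.4 kcal/mol above the minimum at the product end of the path. The calculation gives a 32.6 kcal/mol reaction energy in electronic energy between the minima at the two ends of the path at B3LYP-D3(BJ)/def2-SVP in the gas phase.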